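Which alkyne carbon ends up bonded to sulfur, the one carrying bromine or the one carrying the methyl group?

The partners are `COc1ccc([C:8]#[N+:5][S-:6])cc1`, with a methoxyphenyl group on C8 and formal charges on N5 and S6, and `C[C:3]#[C:2]Br`, with bromine on C2 and a methyl group on C3. Before any numbers, the atom bookkeeping. C8 and S6 are the two ends that have to find partners; N5 sits between them and gets no new bond. C2 and C3 are the two ends of the alkyne, and each takes one of those partners. The product on either side is a five-membered ring with sulfur and nitrogen adjacent.

That leaves two ways to pair the ends. On the bromo-bearing carbon at carbon path, `COc1ccc([C:8]#[N+:5][S-:6])cc1.C[C:3]#[C:2]Br>>COc1ccc(-[c:8]2[n:5][s:6][c:3](C)[c:2]2Br)cc1`, C8-C2 forms and S6-C3 forms. The result is `COc1ccc(-c2nsc(C)c2Br)cc1`, with bromine on the ring carbon next to the one carrying the methoxyphenyl group and the methyl group on the carbon bonded to sulfur. On the bromo-bearing carbon at sulfur path, `COc1ccc([C:8]#[N+:5][S-:6])cc1.C[C:3]#[C:2]Br>>COc1ccc(-[c:8]2[n:5][s:6][c:2](Br)[c:3]2C)cc1`, C8-C3 forms and S6-C2 forms. The result is `COc1ccc(-[c:8]2[n:5][s:6][c:2](Br)[c:3]2C)cc1`, with the two substituents swapped: bromine on the carbon bonded to sulfur, methyl next to the carbon carrying the methoxyphenyl group. Two new bonds form on each path, and the drawn triple bonds C8-N5 and C2-C3 end up as ring bonds on both. Only the pairing differs.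

For these notes, by bond order is meant the Wiberg bond order in the IAO basis, at B3LYP-D3(BJ)/def2-SVP. The open questions: how long are the forming bonds at each transition state, how far has each one come, how high is each barrier, and how do the two reaction energies compare?

Take the pairing of C8 with C2 and S6 with C3. The calculation finds 2.38 Å for C8-C2 and 2.70 Å for S6-C3 at the transition state of the bromo-bearing carbon at carbon path. How much of the bond change do those distances stand for? C8-C2 has made 17% of its change in bond order, and S6-C3 has made 19% of its change in bond order. Is one of the two bonds further along on this path? At the transition state of the bromo-bearing carbon at carbon path, S6-C3 and C8-C2 are about equally far along.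

Now swap the pairing, with C8 meeting C3 and S6 meeting C2. The optimised structure has 2.43 Å for C8-C3 and 2.62 Å for S6-C2 at the transition state of the bromo-bearing carbon at sulfur path. And the bond orders on this pairing? C8-C3 has made 16% of its change in bond order, and S6-C2 has made 21% of its change in bond order.

Both saddle points can now be placed on the way from the separate partners to the ring. The transition state is early in both paths.

Energies come in here. The level is ωB97M-V/def2-TZVP//B3LYP-D3(BJ)/def2-SVP in the gas phase and the energies are given in electronic energy, unless something else is named; a barrier is counted from the separated molecules. Both paths start from the same two molecules, and the next thing to ask is how high each barrier stands. From the bromo-bearing carbon at carbon path to the bromo-bearing carbon at sulfur path the barrier in electronic energy above the separated molecules at ωB97M-V/def2-TZVP//B3LYP-D3(BJ)/def2-SVP in the gas phase goes up by 1.9 kcal/mol, from 12.9 kcal/mol to 14.8 kcal/mol. Setting the two paths side by side, the bromo-bearing carbon at carbon path is favoured over the bromo-bearing carbon at sulfur path, of the paths computed.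

What about the two ring products, each measured against the separate partners? The reaction energy in electronic energy between the separate, relaxed molecules of the two sides at ωB97M-V/def2-TZVP//B3LYP-D3(BJ)/def2-SVP in the gas phase on the bromo-bearing carbon at carbon path, -87.7 kcal/mol, is lower than that on the bromo-bearing carbon at sulfur path, -86.0 kcal/mol.

One last pair of barriers to keep next to the ones above, for my later self: the barrier in electronic energy above the separated molecules at B3LYP-D3(BJ)/def2-SVP in the gas phase on the bromo-bearing carbon at carbon path, 9.2 kcal/mol, is lower than that on the bromo-bearing carbon at sulfur path, 11.0 kcal/mol.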